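Let us put the bonds that change on the board, read straight off the structures: `C[C:6]([C:3](=[O:7])[O:1]O)=[C:9](C)C>>C[C:6](=[C:3]=[O:7])[C:9](C)(C)[O:1]O`. On the left we have a tetrasubstituted alkene that carries a peroxy acid group. C6 holds a methyl group and the carbonyl carbon C3, and C9 holds two methyl groups. On the right the hydroperoxy group sits on C9, and C6, C3 and O7 are drawn as a ketene unit. So the new bond is C9-O1, and the bond that breaks is C3-O1. In the drawing C6-C9 drops to a single bond, and C3-C6 rises to a double bond. The atoms O1, C3, C6 and C9 make up the four-membered ring of the transition state, and the carbonyl oxygen O7 stands outside that ring.

Atom by atom, the IAO charge, at B3LYP-D3(BJ)/def2-SVP, in e at the reactant end of the path, then at the transition state, then at the product end: C9 0.08, 0.27, 0.26; C6 -0.07, -0.21, -0.22; C3 0.48, 0.42, 0.41; O1 -0.16, -0.18, -0.24; O7 -0.46, -0.44, -0.30.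

We look at C6, the alkene carbon that bears one methyl group and is bonded to both C3 and C9. The calculation shows that among the labelled atoms C6 has become more negative by 0.14 e on the way to the transition state, more than any other. Across the whole set, from the dimethyl carbon C9 to the carbonyl oxygen O7, most of the shift in charge on the labelled atoms is done by the transition state.

Bond by bond, the Wiberg order (IAO basis, at B3LYP-D3(BJ)/def2-SVP) at the reactant end of the path, then at the transition state, then at the product end: C9-O1 0.02, 0.48, 0.93; C3-O1 1.08, 0.65, 0.00; C6-C9 1.75, 1.14, 0.94; C3-C6 1.03, 1.38, 1.69; C3-O7 1.69, 1.75, 2.01.

Now we turn to the two bonds of O1, the peroxide oxygen that is attached to the acyl carbon C3 on the left and to the dimethyl carbon C9 on the right. In the computed path the bonds that form or break have come about equally far at the transition state: between 40% and 50% of their change in bond order. With the peroxide oxygen O1 still in view, the synchronicity at the transition state is 0.88: it is counted only over the bonds that form or break (C9-O1 and C3-O1), not over those that only change their order, and 1 would mean that all of them have gone through the same share of their change in bond order.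

What remains is the cost of carrying the hydroperoxy group across from C3 to C9, and for that the calculation gives a barrier in electronic energy above the minimum at the reactant end of the path at ωB97M-V/def2-TZVP//B3LYP-D3(BJ)/def2-SVP in the gas phase that comes to 54.1 kcal/mol.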